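`O=c1o[cH:7][cH:4][cH:1][c:2]1F.Br[C:6]#[CH:8]>>O=C1O[C@H:7]2[CH:4]=[CH:1][C@:2]1(F)[C:6](Br)=[CH:8]2`

`O=c1o[cH:7][cH:4][cH:1][c:2]1Cl.Br[C:6]#[CH:8]>>O=C1O[C@H:7]2[CH:4]=[CH:1][C@:2]1(Cl)[C:6](Br)=[CH:8]2`

Each of the two reactions drawn here, read from left to right, is a Diels-Alder reaction of a 2-pyrone with an alkyne.

One change between the two drawings: the fluoro member carries fluorine on C2 of the pyrone, and the chloro member carries chlorine on that same atom. Everything else is identical. The pyrone is a six-membered lactone ring. Going round from the ring oxygen: C7, C4, C1, C2, then the carbonyl carbon, with hydrogens on C7, C4 and C1. The partner in both members is bromoacetylene, with bromine on C6, hydrogen on C8 and a triple bond between them. The pyrone's diene runs from C2 through C1 and C4 to C7, and the alkyne adds across its two ends. Two bonds form, C2-C6 and C7-C8, and none breaks as drawn. Within the diene, C1-C4 rises to a double bond, while C2-C1 and C4-C7 drop to single bonds. C6-C8 goes from triple to double. The halogen therefore sits directly on a reacting atom: C2 gains the new bond to C6 and also neighbours the carbonyl carbon. Each product is a bridged bicyclic lactone with bridgeheads C2 and C7, linked by three two-atom bridges: the carbonyl carbon and ring oxygen, C1 and C4, and C6 and C8. Bromine stays on C6, and the halogen stays on bridgehead C2.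

The numbers compared are electronic energies in the gas phase; a gap is called only where it is larger than 1.0 kcal/mol; for either member a barrier is the height above the separated molecules; the energies at both levels rest on the geometries optimised at B3LYP-D3(BJ)/def2-SVP.

The fluoro member's barrier stands at 16.9 kcal/mol and the chloro member's at 17.4 kcal/mol at B3LYP-D3(BJ)/def2-SVP; the gap, 0.5 kcal/mol, is too close to call.

At ωB97M-V/def2-TZVP the calculation gives 21.7 kcal/mol for the fluoro member and 22.9 kcal/mol for the chloro member: the two lie 1.2 kcal/mol apart, and the fluoro member has the lower barrier.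

The fluoro member's barrier moves by +4.8 kcal/mol from B3LYP-D3(BJ)/def2-SVP to ωB97M-V/def2-TZVP, the chloro member's by +5.5 kcal/mol; the gap, the chloro member's barrier less the fluoro member's, goes from +0.5 kcal/mol to +1.2 kcal/mol: a move of 0.7 kcal/mol.

Taking the counted pairs of the class together, 533 pairs of 315 reactions, the median size of a barrier's move is 4.6 kcal/mol, that of a gap's move 0.6 kcal/mol; 1.4 kcal/mol or less holds for eight of ten gaps; 344 of the pairs have a gap that is called at B3LYP-D3(BJ)/def2-SVP: at ωB97M-V/def2-TZVP the order is kept in 251 of these, turned round in 14 and too close to call in 79; the count holds this pair too.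

For a further pair of this class, the gap at B3LYP-D3(BJ)/def2-SVP carries over to ωB97M-V/def2-TZVP as it is, within 1.4 kcal/mol in eight cases of ten; a barrier by itself moves by 4.6 kcal/mol in the median, at least twice as far as a gap (0.6 kcal/mol); how true either level is lies outside these numbers.

The gap of this pair moves by 0.7 kcal/mol, which lies within the 1.4 kcal/mol of eight in ten; too close to call at B3LYP-D3(BJ)/def2-SVP, the pair's order is called at ωB97M-V/def2-TZVP: the fluoro member has the lower barrier.

How often such an estimate holds was counted on some computed cases of the class; for further cases it may hold less often.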